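Question: for the rearrangement `C=[C:4](C)[CH:1](C)[NH:5][CH:9]=[O:8]>>C=[C:4](C)[O:8]/[CH:9]=[NH+:5]\[CH-:1]C`, follow the changing bonds along the computed path and state where the transition state lies and how high the barrier is.

Answer. Start at the reactant end, with every bond still as drawn in `C=[C:4](C)[CH:1](C)[NH:5][CH:9]=[O:8]`. C1 is a carbon that carries a methyl group, one hydrogen, the isopropenyl carbon C4 and the nitrogen N5. N5 carries one hydrogen and the formyl carbon C9, and C9 is doubly bonded to the oxygen O8. C4 is the inner carbon of the isopropenyl group: it holds a methyl group and a double bond to a terminal methylene group.

Now compare this with the product `C=[C:4](C)[O:8]/[CH:9]=[NH+:5]\[CH-:1]C`. The isopropenyl group has moved from carbon to oxygen. C4-O8 forms, and C1-C4 breaks. In the drawing, C9-O8 drops to a single bond, the double bond now stands between C9 and N5, N5 bears a formal positive charge and C1 a formal negative charge. The terminal double bond at C4 is drawn alike on both sides.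

Three questions remain open. How do the lengths of C4-O8 and C1-C4 develop along the path? Where on the path does the transition state lie? How high is the barrier?

Two conventions come ahead of the numbers. For the energies, what follows is electronic energy at B3LYP-D3(BJ)/def2-SVP in the gas phase wherever nothing else is named, with each barrier counted from the minimum at the reactant end of the path. For the bonds, the bond orders are of Wiberg's kind, in the IAO basis.

The place to look is the carbon C4, which has O8 on one side and C1 on the other. In the calculation, 26% into the stretch of the path in which the bonds change, the electronic energy at B3LYP-D3(BJ)/def2-SVP in the gas phase stands at 57.2 kcal/mol above the minimum at the reactant end of the path; C4-O8 is 1.87 Å long (bond order 0.25), C1-C4 is 1.82 Å long (0.84).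

Do the bond changes come in separate phases? The computed profile settles this: along the path the bonds change in one stage. For each of the two bonds the position of its midpoint can be named. For the bond to oxygen, C4-O8 is half changed at 43% of the stretch of the path in which the bonds change. For the bond to carbon, C1-C4 is half changed at 54% of that stretch.

Next comes the top of the profile. Where does it stand? According to the calculation, the transition state lies at 64% of that stretch. Measured on the bonds, judged by how far the bond changes have come, the transition state is late. At C4 the same two contacts are again what to look at: 64% into the stretch of the path in which the bonds change, the electronic energy at B3LYP-D3(BJ)/def2-SVP in the gas phase stands at 82.7 kcal/mol above the minimum at the reactant end of the path; C4-O8 is 1.53 Å long (bond order 0.77), C1-C4 is 2.19 Å long (0.36).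

The height of this point is the answer to the third question. The path has an 82.7 kcal/mol barrier in electronic energy above the minimum at the reactant end of the path at B3LYP-D3(BJ)/def2-SVP in the gas phase. A single-point energy on the same geometries yields an 87.9 kcal/mol barrier in electronic energy above the minimum at the reactant end of the path at ωB97M-V/def2-TZVP//B3LYP-D3(BJ)/def2-SVP in the gas phase.

What remains is the product end, where the isopropenyl group belongs to O8 and C1 stands as the formally negative carbon beside N5. What are the two distances at C4 there, and where is the energy? At the close of the bond changes, 96% into the stretch of the path in which the bonds change, the electronic energy at B3LYP-D3(BJ)/def2-SVP in the gas phase stands at 75.5 kcal/mol above the minimum at the reactant end of the path; C4-O8 is 1.42 Å long (bond order 0.94), C1-C4 is 2.63 Å long (0.06).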